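`C/[CH:5]=[C:7](\C)[O:6][C:4]#[C:9]O`

Student: If I quote a barrier for this ring closure, how much does the number depend on the level I take it from?

Tutor: Look at the ring of atoms in which the bonds change. At the saddle point the reacting atoms C5, C7, O6, C4 and C9 form a ring of five. The starting material is `C/[CH:5]=[C:7](\C)[O:6][C:4]#[C:9]O`. In it O6 links two unsaturated pieces. On one side stands the alkene, C5 and C7, each carrying a methyl group. On the other side stands the alkyne, C4 and C9, with a hydroxyl group on C9. The chain runs from C5 through C7, O6 and C4 to C9, so joining its two ends closes a cycle. That is what happens: C5-C9 forms. Inside the chain, C7-C5 drops to a single bond, and the triple bond C4-C9 is drawn in the product as a single bond, while O6-C4 and, outside the chain, the bond from C9 to the hydroxyl oxygen both rise to double bonds as drawn. The product is `[H]/[O+]=[C:9]1\[C-:4]=[O+:6][C-:7](C)[C@@H:5]1C`, drawn with formal charges on four atoms: positive on O6 and on the exocyclic oxygen, negative on C4 and C7.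

The saddle point and the minima on both sides of it were optimised at B3LYP-D3(BJ)/def2-SVP. The other two levels are single points on those same geometries. Two questions stay open. How high is the climb at each level? And what does the energy between the two end minima come to at each?

A convention comes before any energy: energies are given in electronic energy at B3LYP-D3(BJ)/def2-SVP in the gas phase, unless something else is named, and a barrier is counted from the minimum at the reactant end of the path.

Now the barriers. The calculation finds that on the geometries optimised at B3LYP-D3(BJ)/def2-SVP, the saddle point's and those of the minima on both sides, the barrier in electronic energy above the minimum at the reactant end of the path in the gas phase comes to 39.7 kcal/mol at M06-2X/def2-TZVP, 34.9 kcal/mol at ωB97M-V/def2-TZVP and 34.2 kcal/mol at B3LYP-D3(BJ)/def2-SVP.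

The reaction energies are next, beginning with the level of the geometry. There the calculation gives a reaction energy of 6.5 kcal/mol in electronic energy between the minima at the two ends of the path at B3LYP-D3(BJ)/def2-SVP in the gas phase. The second functional gives a reaction energy of 9.0 kcal/mol in electronic energy between the minima at the two ends of the path at M06-2X/def2-TZVP//B3LYP-D3(BJ)/def2-SVP in the gas phase. The third gives a reaction energy of 2.3 kcal/mol in electronic energy between the minima at the two ends of the path at ωB97M-V/def2-TZVP//B3LYP-D3(BJ)/def2-SVP in the gas phase.

What remains is your own question, the shift of the barrier against the level of the geometry. For the second functional, going from B3LYP-D3(BJ)/def2-SVP to M06-2X/def2-TZVP//B3LYP-D3(BJ)/def2-SVP, in electronic energy in the gas phase, raises the barrier, counted from the minimum at the reactant end of the path, by 5.6 kcal/mol. For the third, going from B3LYP-D3(BJ)/def2-SVP to ωB97M-V/def2-TZVP//B3LYP-D3(BJ)/def2-SVP, in electronic energy in the gas phase, moves the barrier, counted from the minimum at the reactant end of the path, by 0.8 kcal/mol, which counts as about the same.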